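`O=[N+]([O-])c1ccc([C:4]#[N+:6][CH2-:3])cc1.C1CC1[C:8]#[CH:1]`

On seeing the two structures, the forecaster thought that the nucleophilic charge should sit mainly on the methylene carbon C3, which is probably mistaken, since the nucleophilic end of such a dipole is usually the nitrile carbon, here C4. Before you follow that thought, get the step in front of you: `O=[N+]([O-])c1ccc([C:4]#[N+:6][CH2-:3])cc1.C1CC1[C:8]#[CH:1]>>O=[N+]([O-])c1ccc([C:4]2=[N:6][CH2:3][CH:1]=[C:8]2C2CC2)cc1`. The step drawn here, read from left to right, is a 1,3-dipolar cycloaddition of a nitrile ylide to an alkyne. Partner A is `[CH2-:3][N+:6]#[C:4]c1ccc([N+](=O)[O-])cc1`, which bears C3, C4 and N6, and partner B is `[CH:1]#[C:8]C1CC1`, which bears C1 and C8.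

Read the drawing with me. In partner A, C3 is a methylene end with a formal negative charge, and it is joined to N6, which bears a formal positive charge. N6 is triply bonded to C4, and C4 carries the benzene ring with its nitro group. In partner B, C1 is the end of the triple bond and carries a hydrogen, while C8 carries the cyclopropyl ring. Which bonds have to form? There are two new ones, C3-C1 and C4-C8. The product contains a five-membered ring.

So what might you foresee from the drawing alone? The forecaster pictured a concerted closure with two unequal contacts. It expected C3-C1 to be the shorter contact since it took C3 rather than C4, probably wrongly, to be the most nucleophilic atom of the dipole, and since C1 should be the open end of the triple bond. The forecaster reasoned that the cyclopropyl group would act as a weak donor and favour that same contact. The forecaster expected C4-C8 to stay the longer contact since both of its ends would carry a substituent and the electronic match should be weaker. What about the height of the pass? The forecaster judged partner A to be a reactive, high-lying dipole. It reasoned that the nitrophenyl group should stabilise that dipole somewhat and that the step should still be facile. The forecaster expected an early transition state with the ring only partly closed.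

Now to the calculation, and begin with the saddle point itself. What do the two contacts measure there? The optimised structure has C4-C8 at 2.43 Å at the transition state, and the forecast of 2.62 Å for C4-C8 is 0.19 Å longer than the calculated value. Beside it you find C3-C1 at 2.46 Å, and the forecast of 2.22 Å for C3-C1 is 0.24 Å shorter than the calculated value. The guess that C3-C1 would be the shorter contact does not hold: the two lengths are more nearly equal than forecast. Where do these two bonds arrive? At the other end you read C4-C8 at 1.49 Å at the product end of the path and C3-C1 at 1.50 Å.

Lengths are one ruler, and you need a second. A word on terms: by bond order is meant the Wiberg bond order in the IAO basis, by charge the IAO charge, at B3LYP-D3(BJ)/def2-SVP. What does this second ruler say at the saddle point? There you have C4-C8 with a bond order of 0.19 at the transition state and C3-C1 with a bond order of 0.22. And the bonds already present in the partners? Those stand as C8-C1 with a bond order of 2.62 and C3-N6 with a bond order of 1.44. Now put the new bonds on a scale from start to finish. C4-C8 has made 17% of its change in bond order, and C3-C1 has made 21% of its change in bond order. On average the two forming bonds stand at 19% of their change in bond order. The blind forecast that the transition state would be early holds: this is an early transition state.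

That leaves the energy. Take this convention along: unless the sentence names something else, read every energy as electronic energy at ωB97M-V/def2-TZVP on geometries from B3LYP-D3(BJ)/def2-SVP in the gas phase and every barrier as measured from the separated molecules. What does it cost to bend the two molecules into shape? The electronic distortion energy of partner B at B3LYP-D3(BJ)/def2-SVP in the gas phase, 6.4 kcal/mol, is smaller than that of partner A, 11.2 kcal/mol. And what do the bent partners offer each other? In the calculation you meet an electronic interaction energy of -12.6 kcal/mol between the two distorted partners at the transition state at B3LYP-D3(BJ)/def2-SVP in the gas phase. How does the whole step balance? Here you have a reaction energy that comes to -96.7 kcal/mol in electronic energy between the separate, relaxed molecules of the two sides at ωB97M-V/def2-TZVP//B3LYP-D3(BJ)/def2-SVP in the gas phase. Finally, how high is the pass? Start with a 5.1 kcal/mol barrier in electronic energy above the separated molecules at B3LYP-D3(BJ)/def2-SVP in the gas phase. The figure to weigh is an 8.1 kcal/mol barrier in electronic energy above the separated molecules at ωB97M-V/def2-TZVP//B3LYP-D3(BJ)/def2-SVP in the gas phase, and the blind forecast of 9.5 kcal/mol for the barrier in electronic energy above the separated molecules at ωB97M-V/def2-TZVP//B3LYP-D3(BJ)/def2-SVP in the gas phase lies 1.4 kcal/mol over the calculated value and counts as a hit.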